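We put the reaction on the whiteboard as drawn: `C[O:4][C:9](N)(C(N)N)[NH:7][CH2:1]C>>C[O:4][CH2:1]C.[H]/[N:7]=[C:9](\N)C(N)N`. Which atom of the methoxy group, or of the ethylamino group beside it, is most negative at the transition state of the three places?

The reactant `C[O:4][C:9](N)(C(N)N)[NH:7][CH2:1]C` has one central carbon that bears a methoxy group, an ethylamino group, an amino group and a diaminomethyl group. The products are the ether `C[O:4][CH2:1]C` and the amidine `[H]/[N:7]=[C:9](\N)C(N)N`. C1-O4 forms, while N7-C1 and C9-O4 break. In the calculation, the product end of the path is one complex in which the product molecules lie side by side.

Atom by atom, the IAO charge, at B3LYP-D3(BJ)/def2-SVP, in e at the reactant end of the path, then at the transition state, then at the product end: C1 -0.11, -0.03, -0.01; N7 -0.43, -0.50, -0.54; C9 0.38, 0.33, 0.25; O4 -0.43, -0.61, -0.38.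

O4 is the oxygen of the methoxy group, bonded in the drawing to its methyl carbon and to the central carbon, and of the three places it is at the transition state that O4 is most negative: by 0.18 e against the reactant end of the path, by 0.23 e against the product end.

The Wiberg bond orders (IAO basis, at B3LYP-D3(BJ)/def2-SVP) of the bonds that change, again at the reactant end of the path, the transition state and the product end: C1-O4 0.00, 0.38, 0.95; N7-C1 1.01, 0.39, 0.00; C9-O4 0.88, 0.10, 0.00; C9-N7 0.98, 1.48, 1.77.

C9-O4 joins the methoxy oxygen to the central carbon, C1-O4 joins that oxygen to the methylene carbon of the ethyl group, and at the transition state C9-O4, which breaks, has gone through 89% of its change in bond order, the most among the bonds that form or break, and C1-O4, which forms, through 39%, the least. The synchronicity at the transition state is 0.80: it is counted only over the bonds that form or break (C1-O4, N7-C1 and C9-O4), not over those that only change their order, and 1 would mean that all of them have gone through the same share of their change in bond order. The transition state has a single imaginary frequency of 577i cm-1; of the stretching of the three forming and breaking bonds in that mode N7-C1 makes up the largest share, 56%.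

The Wiberg orders of an atom's own changing bonds, summed at the reactant end of the path, then at the transition state, then at the product end: O4 (C1-O4 and C9-O4): 0.88, 0.48, 0.95, with its lowest value at the transition state. Lowest at the transition state, by 0.10 or more against both ends, in 95, neither lowest nor highest by that much in 5, highest in 0: that is how the sum of the orders of an atom's changing bonds stands in every 100 labelled atoms, in the steps computed for this set as this one was, that have two or more such bonds and are more negative at the transition state than at either end of the path; O4 is among the 95 with the lowest sum at the transition state.

For the passage of the ethyl group from nitrogen to oxygen through the ring of four reacting atoms, our computed path shows a barrier of 84.2 kcal/mol in electronic energy above the minimum at the reactant end of the path at ωB97M-V/def2-TZVP//B3LYP-D3(BJ)/def2-SVP in the gas phase.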